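Which bonds change in the step `Br[C:6]#[N+:8][O-:5].FC(F)(F)[N:4]=[CH2:1]>>FC(F)(F)[N:4]1[C:6](Br)=[N:8][O:5][CH2:1]1`, and what barrier does it have in two kinds of calculation?

As drawn, C6 of `Br[C:6]#[N+:8][O-:5]` bears a bromine atom. A chain runs from C6 through N8 to O5, with a triple bond between C6 and N8, a formal positive charge on N8 and a formal negative charge on O5. In `FC(F)(F)[N:4]=[CH2:1]` the trifluoromethyl group sits directly on N4, and a double bond joins N4 to C1, a methylene end with two hydrogens. The three fluorines stand on the carbon of that group, one atom away from N4. As drawn, from left to right, this step is a 1,3-dipolar cycloaddition of a nitrile oxide to an imine.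

The ends of the chain, C6 and O5, are the atoms that bond to the two atoms of the imine. C6 bonds to N4, and C6-N4 is a new bond. O5 bonds to C1, and O5-C1 is a new bond. Two bonds form in this way. C6-N8 drops to a double bond, and N4-C1 drops to a single bond. O5-N8 is drawn as a single bond on both sides of the arrow. The product `FC(F)(F)[N:4]1[C:6](Br)=[N:8][O:5][CH2:1]1` holds a new ring of five atoms, and the formal charges of the chain are gone from it. In that ring N4 bears the trifluoromethyl group, C6 bears the bromine atom, and C1 is a methylene carbon between N4 and O5.

Geometries from B3LYP-D3(BJ)/def2-SVP; on them electronic energies in the gas phase, barriers from the separated molecules. +2.3 kcal/mol: by so much this step's barrier moves from B3LYP-D3(BJ)/def2-SVP, 5.3 kcal/mol, to B3LYP-D3(BJ)/def2-TZVP, 7.6 kcal/mol. The class's own record, 57 steps computed alike: a median move of +3.1 kcal/mol, eight of ten from +2.1 kcal/mol to +4.2 kcal/mol: this step lies inside that span. A next step of this class computed alike: its barrier at B3LYP-D3(BJ)/def2-SVP plus the class's median, give or take 1.1 kcal/mol, is what to expect at B3LYP-D3(BJ)/def2-TZVP: it held in eight of ten or more of these steps. This step's own sum, 8.4 kcal/mol, misses its barrier at B3LYP-D3(BJ)/def2-TZVP by 0.8 kcal/mol: within the allowance; without the median added the miss is 2.3 kcal/mol; this step is one of the 57 steps counted.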